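`CC(C)/[CH:7]=[S+:8]/[O-:3].C[C:6](C1CC1)=[CH2:9]>>CC(C)[C@H:7]1[S:8][O:3][C@:6](C)(C2CC2)[CH2:9]1`

`CC(C)/[CH:7]=[S+:8]/[O-:3].C[C:6](c1ccoc1)=[CH2:9]>>CC(C)[C@@H:7]1[S:8][O:3][C@@:6](C)(c2ccoc2)[CH2:9]1`

One class holds both reactions shown: taken from left to right as drawn, either one is a 1,3-dipolar cycloaddition of a sulfine (a thiocarbonyl oxide) to an alkene.

In both the cyclopropyl member and the 3-furyl member, the left-hand side holds the same sulfine. Its C7 carries an isopropyl group and one hydrogen and is doubly bonded to S8, which has a positive formal charge and is joined to O3, which has a negative one. The second molecule on the left-hand side is an alkene whose terminal methylene carbon, C9, is doubly bonded to C6; C6 also carries a methyl group and the group that varies. The right-hand side of each reaction is one neutral molecule, a ring of five atoms running C7, S8, O3, C6, C9. It has two bonds that the left-hand side lacks, C7-C9 and O3-C6. The two double bonds are gone: C7-S8 drops to a single bond, and C9-C6 drops to a single bond. The formal charges on S8 and O3 are gone as well. The changed group is a three-membered carbon ring in the cyclopropyl member and a five-membered furan ring in the 3-furyl member, bonded through a ring carbon that has no bond to the ring oxygen. On the left-hand side this group stands directly on the alkene carbon C6. On the right-hand side it stands on that same atom, now a ring member bonded to O3 and C9.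

Only the level changes; the reaction energies stay electronic and in the gas phase; a difference of 1.0 kcal/mol or less is too close to call; above that, the lower reaction energy is the more negative or less positive one; structures are not part of the comparison: reactants and products are those optimised at B3LYP-D3(BJ)/def2-SVP for both levels; a reaction energy is, for both members, the difference between the separate, relaxed molecules of the two sides, left-hand side subtracted from right-hand side.

At B3LYP-D3(BJ)/def2-SVP the cyclopropyl member shows a reaction energy of -47.2 kcal/mol, the 3-furyl member one of -43.8 kcal/mol; the two differ by 3.4 kcal/mol, with the cyclopropyl member the lower.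

Taken at B3LYP-D3(BJ)/def2-TZVP, the reaction energy is -28.3 kcal/mol in the cyclopropyl member's case and -25.5 kcal/mol in the 3-furyl member's, so that the cyclopropyl member lies 2.8 kcal/mol lower.

Subtracting the cyclopropyl member's reaction energy from the 3-furyl member's gives the energy of a formal exchange: the 3-furyl member's reaction forwards, the cyclopropyl member's backwards.

The shifts from B3LYP-D3(BJ)/def2-SVP to B3LYP-D3(BJ)/def2-TZVP are +18.9 kcal/mol (the cyclopropyl member) and +18.3 kcal/mol (the 3-furyl member); the difference was +3.4 kcal/mol and becomes +2.8 kcal/mol: a change of 0.6 kcal/mol.

From 376 reactions of this class 480 pairs were formed and counted: a pair's difference changes by a median of 0.6 kcal/mol, against 18.3 kcal/mol for a reaction energy alone, both as sizes; in eight pairs out of ten the change is 1.5 kcal/mol or less; of 374 pairs with a lower member at B3LYP-D3(BJ)/def2-SVP, that member is still the lower at B3LYP-D3(BJ)/def2-TZVP in 329, the other one in 2, and the call is too close in 43; that count includes this pair.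

If a further pair from the class is to be judged, the difference at B3LYP-D3(BJ)/def2-SVP is kept as the estimate at B3LYP-D3(BJ)/def2-TZVP, with 1.5 kcal/mol either way covering eight cases out of ten; the ranking is kept in 329 of 374 ranked pairs; the 0.6 kcal/mol of a difference compares with 18.3 kcal/mol for a reaction energy on its own: at least double; the counts compare one setting with the other and give no verdict on either level.

This pair: a change of 0.6 kcal/mol in the difference, within the 1.5 kcal/mol that covers eight pairs in ten; the cyclopropyl member stays the lower member, at B3LYP-D3(BJ)/def2-SVP and at B3LYP-D3(BJ)/def2-TZVP.

How often such an estimate holds was counted on some computed cases of the class; for further cases it may hold less often.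

For steps of this kind the more reliable ωB97M-V/def2-TZVP puts the reaction energy about 10 kcal/mol lower than B3LYP-D3(BJ)/def2-TZVP does.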